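`CC(=O)/[CH:8]=[N+:4](/C)[O-:5].OC[C:1]#[CH:9]`

I have to make C8-C1 and O5-C9 in `CC(=O)/[CH:8]=[N+:4](/C)[O-:5].OC[C:1]#[CH:9]>>CC(=O)[C@H:8]1[N:4](C)[O:5][CH:9]=[C:1]1CO`. Those atom pairs sit in two separate molecules. C8 carries the acetyl group and is double-bonded to N4. N4 carries the positive charge and a methyl group, and O5 is the negatively charged oxygen on N4. C1 and C9 are the two ends of the triple bond. C1 carries the hydroxymethyl group, and C9 carries a hydrogen. C8-N4 drops to a single bond. C1-C9 ends up as a double bond in the drawn product.

As drawn, from left to right, this step is a 1,3-dipolar cycloaddition of a nitrone to an alkyne.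

I read the product ring round: C8, N4, O5, C9, C1. That is five atoms, and the formal charges are gone.

Now I go to the saddle point between the two sides. There the reacting atoms form a ring of five atoms, and the carbonyl group on C8 is s-trans. The saddle point and the minima on both sides were optimised at B3LYP-D3(BJ)/def2-SVP. Every other level I use is a single point on those geometries. So my questions are plain. How high is the barrier at the geometry's own level? How far from that number does M06-2X/6-311+G(d,p) land? And ωB97M-V/def2-TZVP?

I fix my convention now: unless something else is named, an energy here is an electronic energy at B3LYP-D3(BJ)/def2-SVP in the gas phase and a barrier is counted from the separated molecules.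

I take the shifts ahead of the barriers, one level at a time. With B3LYP-D3(BJ)/def2-SVP as the reference, M06-2X/6-311+G(d,p)//B3LYP-D3(BJ)/def2-SVP gives a barrier, counted from the separated molecules, that is 3.3 kcal/mol higher, in electronic energy in the gas phase. I move on to the remaining single point. With B3LYP-D3(BJ)/def2-SVP as the reference, ωB97M-V/def2-TZVP//B3LYP-D3(BJ)/def2-SVP gives a barrier, counted from the separated molecules, that is 4.1 kcal/mol higher, in electronic energy in the gas phase.

Now I write the barriers down. One set of structures, the saddle point and the minima on both sides as optimised at B3LYP-D3(BJ)/def2-SVP, gives a barrier in electronic energy above the separated molecules in the gas phase of 7.0 kcal/mol at B3LYP-D3(BJ)/def2-SVP, 10.3 kcal/mol at M06-2X/6-311+G(d,p) and 11.1 kcal/mol at ωB97M-V/def2-TZVP.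

Last I ask what the whole step is worth in energy, from the left of the arrow to the right. I keep the same order of levels and begin at the geometry's own. The calculation arrives at a reaction energy of -51.8 kcal/mol at B3LYP-D3(BJ)/def2-SVP in the gas phase, in electronic energy, between the separate, relaxed molecules of the two sides. Next comes a reaction energy of -51.2 kcal/mol at M06-2X/6-311+G(d,p)//B3LYP-D3(BJ)/def2-SVP in the gas phase, in electronic energy, between the separate, relaxed molecules of the two sides. I close with a reaction energy of -52.3 kcal/mol at ωB97M-V/def2-TZVP//B3LYP-D3(BJ)/def2-SVP in the gas phase, in electronic energy, between the separate, relaxed molecules of the two sides.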